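`CC(=O)/[CH:5]=[CH:6]/[CH:4]=[CH2:7].C=C[CH:9]=[O:3]`

In both reactions the carbonyl group of `C=C[CH:9]=[O:3]` adds across the two ends of a diene chain that runs C5, C6, C4, C7. Two bonds form, C5-C9 and C7-O3, and a six-membered ring closes that contains O3 and keeps the vinyl group on C9. C6-C4 rises to a double bond; C5-C6, C4-C7 and C9-O3 each drop to a single bond. The one change sits on C5: the acetyl member starts from `[CH2:7]=[CH:4]/[CH:6]=[CH:5]/C(C)=O`, the methyl member from `[CH2:7]=[CH:4]/[CH:6]=[CH:5]/C`. C5 is itself a reacting atom. The new bond C5-C9 forms there, and the group stands directly on that atom and stays on it in the ring, next to C9. C7, at the opposite end of the chain, is a methylene end in both dienes.

Several questions stand open. How high is the barrier in each member? How far has each new bond come at the transition state, the one at the changed carbon and the one at the opposite end? How evenly do the two form, and where does each step end?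

The energies come next, and the level is ωB97M-V/def2-TZVP//B3LYP-D3(BJ)/def2-SVP in the gas phase and the energies are given in electronic energy, unless something else is named; a barrier is counted from the separated molecules. In the calculation, going from the methyl member to the acetyl member lowers the barrier in electronic energy above the separated molecules at ωB97M-V/def2-TZVP//B3LYP-D3(BJ)/def2-SVP in the gas phase by 2.3 kcal/mol, from 28.6 kcal/mol to 26.3 kcal/mol.

Each transition state has its reacting atoms in a ring of six atoms, and its shape is exo. Both can now be read bond by bond. By bond order is meant the Wiberg bond order in the IAO basis, at B3LYP-D3(BJ)/def2-SVP. The atom that bears the group is C5, and at its new bond the share of its change in bond order that C5-C9 has made at the transition state of the acetyl member, 32%, is smaller than that at the transition state of the methyl member, 41%. At the opposite end stands C7, and there the share of its change in bond order that C7-O3 has made at the transition state of the methyl member, 46%, is smaller than that at the transition state of the acetyl member, 52%. For the pair, the mean share of their change in bond order that the two forming bonds have made at the transition state of the methyl member, 43%, and that at the transition state of the acetyl member, 42%, are about the same. As for the place on the path, the transition state is central in both members. How evenly do the two bonds change? The synchronicity at the transition state of the acetyl member, 0.77, is smaller than that at the transition state of the methyl member, 0.94. And where does each step end? The reaction energy in electronic energy between the separate, relaxed molecules of the two sides at ωB97M-V/def2-TZVP//B3LYP-D3(BJ)/def2-SVP in the gas phase for the methyl member, -22.5 kcal/mol, is lower than that for the acetyl member, -20.8 kcal/mol. For the optimised geometries themselves, the barrier in electronic energy above the separated molecules at B3LYP-D3(BJ)/def2-SVP in the gas phase for the acetyl member, 20.3 kcal/mol, is lower than that for the methyl member, 22.8 kcal/mol.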